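`[H]/N=C\[CH:4]=[CH:8]\[N:3](C)/C(C)=N/[H]`

At the saddle point of this step the bonds change inside a ring of three atoms, N3, C4 and C8, and the reaction as drawn puts them on the page: `[H]/N=C\[CH:4]=[CH:8]\[N:3](C)/C(C)=N/[H]>>[H]/N=C\[C@H:4]1[CH-:8][N@@+:3]1(C)/C(C)=N/[H]`. In this step a carbon-nitrogen bond forms and a carbon-carbon double bond becomes a single bond; the steps of its class, steps that start from one molecule, taken from a public data set and computed anew, all share this pattern of bonds between the same elements. Membership goes by the changing bonds and by which of them share an atom, not by what else the molecule bears; the largest member has 10 non-hydrogen atoms. The starting material is one uncharged open chain, and it is easiest to read from end to end. At one end sits a carbon-nitrogen double bond whose nitrogen carries a hydrogen; the carbon of that double bond also bears a hydrogen and is joined to C4. C4 carries one hydrogen and is double-bonded to C8, which carries one hydrogen as well and is joined to N3. N3 is a nitrogen with three single bonds: one to C8, one to a methyl group, and one to a carbon that bears a second methyl group and a double bond to a nitrogen with its own hydrogen. In the step, N3 bonds to C4, the carbon next to C8. The new N3-C4 bond forms, and C8-C4 drops to a single bond. The product is a single molecule with a ring closed through N3, C4 and C8. N3 now carries a formal positive charge. C8 bears one hydrogen, two ring bonds and a formal negative charge. C4 is a ring carbon that keeps its hydrogen and its link to the chain, and both C4 and N3 are drawn as stereocentres. In this class one molecule passes through the saddle point; level, geometries and harmonic frequencies: B3LYP-D3(BJ)/def2-SVP; an ideal gas, 298.15 K, 1 atm; barriers count from the minimum at the reactant end of the path. Zero-point energy, thermal enthalpy and entropy all change on the way up; the first two changes, and minus the temperature times the third, make the electronic barrier a free energy of activation. In electronic energy the barrier is 92.1 kcal/mol, in free energy 89.0 kcal/mol: this step's correction comes to -3.1 kcal/mol. The entropy term alone comes to -0.5 kcal/mol: a single molecule keeps its translation and nearly all its rotation on the way to the saddle point. In the 77 steps counted for this class the median correction is -1.3 kcal/mol, four in five from -2.6 kcal/mol to 0.0 kcal/mol; this step's correction lies under that range. With only the electronic barrier of a further step in hand: take off 1.3 kcal/mol, keep 1.3 kcal/mol as margin; at least four of five counted steps lay inside. 92.1 kcal/mol less 1.3 kcal/mol leaves 90.8 kcal/mol; computed: 89.0 kcal/mol; the gap, 1.8 kcal/mol, lies outside the margin.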